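Student: Which number is the barrier of this step, when one saddle point can be quoted in several ways?

Tutor: Begin with the drawing, `Br[c:7]1[cH:8][cH:3]o[cH:6]1.C[C:1](c1ncco1)=[S:2]>>C[C@@:1]1(c2ncco2)[C@H:6]2O[C@H:3]([CH:8]=[C:7]2Br)[S:2]1`. On the left stands a five-membered ring of four carbons and one oxygen. C3 and C6 are both bonded to that ring oxygen. C6 sits next to C7, which carries the bromine, and C3 sits next to C8, which carries a hydrogen. In the partner, C1 is doubly bonded to S2, and C1 also carries a methyl group and a second five-membered ring, with nitrogen and oxygen in it. Two bonds form, C6-C1 and C3-S2. C1-S2 drops to a single bond, C6-C7 and C3-C8 each drop to a single bond, and C7-C8 rises to a double bond.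

The step drawn here, read from left to right, is a hetero-Diels-Alder reaction of a diene with a thiocarbonyl compound.

How high is the saddle point of this step? From which zero is it counted, and in which kind of energy? To fix the terms, here the level is ωB97M-V/def2-TZVP//B3LYP-D3(BJ)/def2-SVP in the gas phase, energies are told in electronic energy and a barrier is measured from the separated molecules, save where something else is named. On that footing the step has a 9.3 kcal/mol barrier at ωB97M-V/def2-TZVP//B3LYP-D3(BJ)/def2-SVP in the gas phase, in electronic energy, above the separated molecules.

Keep the saddle point fixed, because from here on only the way of counting changes. Zero-point energy is the next kind, and the step then has a 10.5 kcal/mol barrier at ωB97M-V/def2-TZVP//B3LYP-D3(BJ)/def2-SVP in the gas phase, in electronic energy with zero-point energy, above the separated molecules. Next comes a 10.0 kcal/mol barrier at ωB97M-V/def2-TZVP//B3LYP-D3(BJ)/def2-SVP in the gas phase, in enthalpy, above the separated molecules. With free energy the calculation arrives at a 24.6 kcal/mol barrier at ωB97M-V/def2-TZVP//B3LYP-D3(BJ)/def2-SVP in the gas phase, in free energy (harmonic, 1 atm), above the separated molecules.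

The treatment of low modes after Grimme gives each vibration an entropy between that of a harmonic oscillator and that of a free rotor, nearer the rotor the softer the vibration, while zero-point energy and enthalpy stay harmonic. With that treatment the step has a 25.2 kcal/mol barrier at ωB97M-V/def2-TZVP//B3LYP-D3(BJ)/def2-SVP in the gas phase, in free energy (low modes after Grimme, 1 atm), above the separated molecules. The last thing to vary is the standard state, which leads to a 23.3 kcal/mol barrier at ωB97M-V/def2-TZVP//B3LYP-D3(BJ)/def2-SVP in the gas phase, in free energy (low modes after Grimme, 1 M), above the separated molecules.

Every count up to here began at the separated molecules. The two partners also form a complex, a minimum at the reactant end of the path. Taken from that minimum, the same saddle point has a 15.4 kcal/mol barrier at ωB97M-V/def2-TZVP//B3LYP-D3(BJ)/def2-SVP in the gas phase, in electronic energy, above the complex of the two partners. How far apart do the two zeros lie? Counted from the complex of the two partners the barrier in electronic energy at B3LYP-D3(BJ)/def2-SVP in the gas phase is 8.4 kcal/mol higher than counted from the separated molecules. Keep basis-set superposition in mind: with a double-zeta basis, partners that sit close use each other's basis functions, so the complex and the saddle point both come out a few kcal/mol too low relative to the separated molecules.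

Where does the step lead? The step ends with a reaction energy of -7.5 kcal/mol at ωB97M-V/def2-TZVP//B3LYP-D3(BJ)/def2-SVP in the gas phase, in electronic energy, between the minima at the two ends of the path. The path also shows a reaction energy of 0.3 kcal/mol at B3LYP-D3(BJ)/def2-SVP in the gas phase, in electronic energy, between the minima at the two ends of the path.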